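Which bonds have to be made and broken in `C[C:3](C)([OH:8])[CH2:9][N:2](N)N>>C[C:3](C)([N:2](N)N)[CH2:9][OH:8]`? C3-N2 and C9-O8 have to be made, while C3-O8 and C9-N2 have to be broken.

The steps of one class all share one pattern of changing bonds between the same elements; in this step a carbon-nitrogen bond forms, a carbon-oxygen bond forms, a carbon-nitrogen bond breaks and a carbon-oxygen bond breaks; the members are steps that start from one molecule, taken from two public data sets and computed anew. The sorting looks at the changing bonds and at which of them share an atom, at nothing beyond in the molecule; the members hold up to 10 non-hydrogen atoms.

What stands at these atoms in the reactant? C3 and C9 are bonded to each other. C3 carries two methyl groups and the hydroxyl oxygen O8, and it bears no hydrogen. C9 is a methylene carbon whose remaining partner is N2. N2 bears two amino groups beside C9, so the three nitrogens make up one branched unit with N2 at its centre.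

Which atoms make up the saddle point's reacting core? There the reacting atoms form a ring of four atoms, standing in the order C3, N2, C9, O8. Each side of that ring is one of the four bonds named at the start.

What is new in the product? C3 now bears N2 with its two amino groups, and C9 now bears the hydroxyl oxygen O8. The nitrogen unit and the hydroxyl group have exchanged carbons.

Gas phase, electronic energies, barriers from the minimum at the reactant end of the path; the geometries come from B3LYP-D3(BJ)/def2-SVP.

This step's barrier reads 91.0 kcal/mol at M06-2X/def2-TZVP and 88.5 kcal/mol at ωB97M-V/def2-TZVP, a move by -2.5 kcal/mol. Eight of ten of the 107 steps of its class computed alike show a move between -3.6 kcal/mol and -0.8 kcal/mol, with a median of -2.1 kcal/mol: this step lies inside that span. For a next step computed alike expect the barrier at ωB97M-V/def2-TZVP within 1.5 kcal/mol of its barrier at M06-2X/def2-TZVP plus the class's median: the sum lay that near in eight of ten or more of the steps counted. With nothing added this step's barriers at M06-2X/def2-TZVP and at ωB97M-V/def2-TZVP lie 2.5 kcal/mol apart; adding the median gives 88.9 kcal/mol and leaves 0.4 kcal/mol: within the allowance. This step belongs to the 107 steps counted.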